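The forecaster could see the two structures, the bonds that change, the level and the medium, and it could see no number of the calculation. Partner A is `C[C:1](=[C:9]=O)C(C)C`, which bears C1 and C9, and partner B is `[O:4]=[CH:5]C(F)F`, which bears O4 and C5. C1-C5 and C9-O4 are the two bonds that form. The drawn product holds a four-membered ring, with a methyl and an isopropyl group on C1 and a difluoromethyl group on C5.

How should the two molecules meet? The forecaster reasoned that C9 was the electrophilic site and that O4 would reach it with a lone pair. It reasoned that C1 would then take on negative character and reach for C5. The forecaster thought the groups on C1 and C5 would hold C1-C5 back. The forecaster expected C9-O4 to be clearly more advanced than C1-C5 at the transition state.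

How hard and how balanced should the step be? The forecaster reasoned that a cyclisation with no acid to activate the carbonyl would need a hefty climb, and that the groups on C1 would add to it. With one bond partly made and the other largely unmade, the saddle point should sit roughly midway along the path.

How high is the step, then? Unless something else is named, an energy here is an electronic energy with zero-point energy at ωB97M-V/def2-TZVP on geometries from B3LYP-D3(BJ)/def2-SVP in the gas phase, and a barrier is counted from the separated molecules. The calculation offers, for a start, a 19.7 kcal/mol barrier in electronic energy above the separated molecules at B3LYP-D3(BJ)/def2-SVP in the gas phase. Reshaping the two molecules belongs to that climb: the 18.4 kcal/mol of electronic energy to distort partner A, the 12.9 kcal/mol of electronic energy to distort partner B and the electronic interaction energy of -11.6 kcal/mol between them add up to the barrier of 19.7 kcal/mol in electronic energy above the separated molecules at B3LYP-D3(BJ)/def2-SVP in the gas phase. For the step as a whole the computed figure is a 23.8 kcal/mol barrier in electronic energy with zero-point energy above the separated molecules at ωB97M-V/def2-TZVP//B3LYP-D3(BJ)/def2-SVP in the gas phase. The blind forecast of 27.0 kcal/mol for the barrier in electronic energy with zero-point energy above the separated molecules at ωB97M-V/def2-TZVP//B3LYP-D3(BJ)/def2-SVP in the gas phase came out 3.2 kcal/mol too high.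

Where does the step end? Its balance is a reaction energy of -33.5 kcal/mol in electronic energy with zero-point energy between the separate, relaxed molecules of the two sides at ωB97M-V/def2-TZVP//B3LYP-D3(BJ)/def2-SVP in the gas phase.

What do the new bonds measure? Two reference lengths open the question: C1-C5 measuring 1.56 Å at the product end of the path and C9-O4 measuring 1.37 Å. The saddle point is a true one, with a single imaginary frequency of 563i cm-1. The optimised structure has C1-C5 measuring 2.02 Å at the transition state. The forecast of 2.30 Å for C1-C5 came out 0.28 Å too long. Next comes C9-O4 measuring 2.14 Å. The forecast of 1.80 Å for C9-O4 came out 0.34 Å too short.

Which frontier orbitals face each other across the smaller gap? The gap from the HOMO of partner A to the LUMO of partner B at B3LYP-D3(BJ)/def2-SVP, 4.0 eV, is smaller than the gap from the HOMO of partner B to the LUMO of partner A at B3LYP-D3(BJ)/def2-SVP, 7.1 eV.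

How far have the bonds come at the saddle point? The charges are IAO charges and the bond orders are of Wiberg's kind, in the IAO basis, at B3LYP-D3(BJ)/def2-SVP. Along the path the bonds change in one stage. The oxygen of partner B is computed with -0.35 e on O4 at the reactant end of the path, set beside -0.54 e on O4 at the transition state. The bond order of C1-C5 at the transition state, 0.45, is larger than that of C9-O4, 0.23. C1-C5 has made 46% of its change in bond order at the transition state, and C9-O4 has made 22% of its change in bond order. The blind forecast that C9-O4 would be clearly more advanced does not hold: C1-C5 is ahead. The two forming bonds have made 34% of their change in bond order on average. As for the position of the saddle point, the blind forecast that the transition state would be central does not hold: the saddle point is early.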